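How high is the barrier for each way this fluorinated diene can add to this aldehyde, and what sets those ways apart?

Let us begin with what the drawings show. The diene is `F/[CH:4]=[CH:6]/[CH:2]=[CH2:9]`: a fluorine sits on its end carbon C4, and the other end, C9, is an unsubstituted methylene end. The aldehyde is `Fc1cc(F)cc([CH:8]=[O:3])c1`: C8 carries the ring with its two fluorines, and O3 is double-bonded to C8.

Each end of the diene needs a partner in the aldehyde, and two pairings are open. The ortho pairing is drawn in `F/[CH:4]=[CH:6]/[CH:2]=[CH2:9].Fc1cc(F)cc([CH:8]=[O:3])c1>>Fc1cc(F)cc([C@H:8]2[C@@H:4](F)[CH:6]=[CH:2][CH2:9][O:3]2)c1`: C4-C8 and C9-O3 form. The meta pairing is drawn in `F/[CH:4]=[CH:6]/[CH:2]=[CH2:9].Fc1cc(F)cc([CH:8]=[O:3])c1>>Fc1cc(F)cc([C@H:8]2[CH2:9][CH:2]=[CH:6][C@@H:4](F)[O:3]2)c1`: C9-C8 and C4-O3 form. Each pairing comes in an endo and an exo form, with the same bonds in both, four paths in all. On every path the reacting atoms form a ring of six atoms at the transition state. C8-O3 drops to a single bond, C6-C2 rises to a double bond, and C4-C6 and C2-C9 drop to single bonds.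

The forecaster reasoned that the fluorine on C4 would donate through its lone pairs and push nucleophilic character onto C9. It reasoned that C9 should attack C8 in the meta paths, with the fluorine steadying the positive character left on C4. The forecaster judged that the ortho paths would forgo this help and would press the fluorine against the ring. It expected that both meta paths would have barriers below both ortho paths. The forecaster thought that the ring would make a favourable contact with the diene in the endo meta path. It expected that endo would come out below exo among the meta paths. In the ortho paths the ring should stand beside the fluorine, and the forecaster expected that exo would come out below endo there.

The level is ωB97M-V/def2-TZVP//B3LYP-D3(BJ)/def2-SVP in the gas phase, the energies are given in electronic energy and a barrier is counted from the separated molecules, unless something else is named. The blind forecast that the barriers would rise in the order the endo meta path, the exo meta path, the exo ortho path and the endo ortho path does not hold: in rising order of the barrier in electronic energy above the separated molecules at ωB97M-V/def2-TZVP//B3LYP-D3(BJ)/def2-SVP in the gas phase: the endo meta path, 20.5 kcal/mol; the exo meta path, 22.4 kcal/mol; the endo ortho path, 24.5 kcal/mol; the exo ortho path, 26.6 kcal/mol.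

Take the pairs one at a time. Inside the meta pairing, the barrier in electronic energy above the separated molecules at ωB97M-V/def2-TZVP//B3LYP-D3(BJ)/def2-SVP in the gas phase of the exo meta path lies 1.9 kcal/mol above that of the endo meta path. The endo meta path is favoured over the exo meta path, of the paths computed. Across the two pairings on the endo side, the barrier in electronic energy above the separated molecules at ωB97M-V/def2-TZVP//B3LYP-D3(BJ)/def2-SVP in the gas phase of the endo meta path lies 4.0 kcal/mol below that of the endo ortho path. Setting the exo ortho path beside the endo meta path, the barrier in electronic energy above the separated molecules at ωB97M-V/def2-TZVP//B3LYP-D3(BJ)/def2-SVP in the gas phase of the exo ortho path lies 6.1 kcal/mol above that of the endo meta path.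

For comparison, here are the barriers from the functional used for the geometries. The first is an 18.9 kcal/mol barrier in electronic energy above the separated molecules at B3LYP-D3(BJ)/def2-SVP in the gas phase on the endo ortho path. Then comes a 17.7 kcal/mol barrier in electronic energy above the separated molecules at B3LYP-D3(BJ)/def2-SVP in the gas phase on the exo meta path. Next stands a 20.6 kcal/mol barrier in electronic energy above the separated molecules at B3LYP-D3(BJ)/def2-SVP in the gas phase on the exo ortho path. The remaining one is a 15.9 kcal/mol barrier in electronic energy above the separated molecules at B3LYP-D3(BJ)/def2-SVP in the gas phase on the endo meta path.

Now to the transition states themselves. The charges are IAO charges and the bond orders are of Wiberg's kind, in the IAO basis, at B3LYP-D3(BJ)/def2-SVP. Start with the ortho pairing: on average the two forming bonds stand at 43% of their change in bond order at the transition state of the endo ortho path, and the transition state of the endo ortho path is central. C9-O3 and C4-C8 are about equally far along at the transition state of the endo ortho path. Its exo partner comes next: on average the two forming bonds stand at 43% of their change in bond order at the transition state of the exo ortho path, and the transition state of the exo ortho path is central. At the transition state of the exo ortho path, C9-O3 and C4-C8 are about equally far along.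

Turning to the meta pairing, on average the two forming bonds stand at 40% of their change in bond order at the transition state of the endo meta path, and the transition state of the endo meta path is central. Its exo partner shows this: on average the two forming bonds stand at 40% of their change in bond order at the transition state of the exo meta path, and the transition state of the exo meta path is early. How even are the two forming bonds on each path? In rising order of the synchronicity at the transition state: the endo meta path, 0.88, and the exo meta path, 0.91, about the same; the exo ortho path, 0.97, and the endo ortho path, 0.99, about the same.

Next, the charges on the two diene ends. The ortho side opens with a charge of 0.14 e on C4 at the transition state of the endo ortho path beside a charge of -0.12 e on C9. Its second path shows a charge of 0.14 e on C4 at the transition state of the exo ortho path beside a charge of -0.12 e on C9. The meta side shows a charge of 0.30 e on C4 at the transition state of the endo meta path beside a charge of -0.30 e on C9. Its second path shows a charge of 0.31 e on C4 at the transition state of the exo meta path beside a charge of -0.30 e on C9.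

Now the reaction energies. In rising order of the reaction energy in electronic energy between the separate, relaxed molecules of the two sides at ωB97M-V/def2-TZVP//B3LYP-D3(BJ)/def2-SVP in the gas phase: the exo meta path, -34.3 kcal/mol; the endo meta path, -30.1 kcal/mol; the exo ortho path, -25.8 kcal/mol, and the endo ortho path, -24.9 kcal/mol, about the same. Does the reaction energy go along with the barrier here? Among the four paths, in four of the five pairs that differ in both, the lower barrier in electronic energy above the separated molecules at ωB97M-V/def2-TZVP//B3LYP-D3(BJ)/def2-SVP in the gas phase goes with the lower reaction energy between the separate, relaxed molecules of the two sides, in the other one with the higher; in one further pair the barrier differs though the reaction energy does not.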